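Which atoms react in this step, and what sits on them?

Read that straight off the drawing: `[CH:1]#[N+:3][CH2-:7].CC(C)(Br)[CH:4]=[O:8]>>CC(C)(Br)[C@@H:4]1[CH:1]=[N:3][CH2:7][O:8]1`. As drawn, from left to right, this step is a 1,3-dipolar cycloaddition of a nitrile ylide to a carbonyl group. The left-hand molecule is the ylide: C1 carries one hydrogen and a triple bond to the positively charged N3, and C7, bonded to N3, is a methylene end with the negative formal charge. The right-hand molecule is an aldehyde: C4 carries one hydrogen and a double bond to O8, and its remaining neighbour is a carbon bearing a bromine atom and two methyl groups. The product is a single neutral molecule with a five-membered ring. Two bonds are new: C1-C4 forms, and C7-O8 closes the ring. C4-O8 drops to a single bond, and the ylide's triple bond stands as a double bond in the ring. C4 is a stereocentre in the product, drawn with one configuration.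

Each reaction energy is taken between the separate, relaxed molecules of the two sides; the geometries come from B3LYP-D3(BJ)/def2-SVP and stay the same at both levels; the energies are electronic, in the gas phase. From M06-2X/def2-TZVP to ωB97M-V/def2-TZVP this step's reaction energy goes from -62.0 kcal/mol to -63.2 kcal/mol; the shift is -1.2 kcal/mol. Within the class, over 51 counted steps, shifts run from -1.8 kcal/mol to -1.0 kcal/mol in eight cases of ten, with a median of -1.4 kcal/mol; among those counted, this step lies inside that span. With a further step of this class in hand, take 1.4 kcal/mol off its reaction energy at M06-2X/def2-TZVP to estimate the one at ωB97M-V/def2-TZVP, give or take 0.4 kcal/mol (how far that span reaches from its median); that margin is on the change of level alone. On this step: -62.0 kcal/mol less 1.4 kcal/mol gives -63.4 kcal/mol; the value computed at ωB97M-V/def2-TZVP is -63.2 kcal/mol; the difference, 0.2 kcal/mol, is inside the margin.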